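What sits at the reacting atoms in `C[S:3][O:1][C@@H:7](c1ccccc1F)[C:4]#[CH:9]>>C[S@:3]([CH:9]=[C:4]=[CH:7]c1ccccc1F)=[O:1]`: S3 carries a methyl group and a single bond to O1; O1 is bonded to C7; C7 carries one hydrogen, a phenyl ring with fluorine ortho to the point of attachment, and the alkyne carbon C4; C9, the other alkyne carbon, is terminal and bears one hydrogen. As drawn, from left to right, this step is a [2,3]-sigmatropic rearrangement of a propargylic sulfenate to an allenyl sulfoxide. The drawn stereocentre sits at C7 in the reactant and at S3 in the product. C9-S3 forms, so sulfur ends up on the terminal carbon, and C7-O1 breaks. O1-S3 rises to a double bond, which makes S3 a sulfoxide sulfur bearing O1, C9 and the methyl group. C4-C7 rises to a double bond and C9-C4 drops from a triple to a double bond, leaving C4 the central carbon of an allene, with C7 and C9 at its ends. At the saddle point the reacting atoms form a ring of five atoms. Counted from the reactant at its lowest located minimum: electronic energies, gas phase, geometries from B3LYP-D3(BJ)/def2-SVP throughout. -1.1 kcal/mol: by so much this step's barrier moves from B3LYP/def2-SVP, 17.9 kcal/mol, to B3LYP-D3(BJ)/def2-SVP, 16.8 kcal/mol. The median move among 138 steps of its class computed alike is -2.6 kcal/mol; eight of ten are found in the span from -3.9 kcal/mol to -0.5 kcal/mol: this step lies inside that span. What carries over to a next step computed alike is the barrier at B3LYP/def2-SVP plus the class's median, with an allowance of 2.1 kcal/mol, as an estimate of the barrier at B3LYP-D3(BJ)/def2-SVP: the sum lay that near in eight of ten or more of the steps counted. If nothing is added, this step's barrier at B3LYP/def2-SVP is 1.1 kcal/mol off the one at B3LYP-D3(BJ)/def2-SVP; the sum with the median is 15.3 kcal/mol, 1.5 kcal/mol the distance left: within the allowance; for this one step adding the median widens the miss. This step is one of the 138 steps counted.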